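A: Two bonds change in `C(n1cnc2nc(n[c:1](c21)[Cl:5])Cl)c1cccc(CCl)c1.[NH:6]1CCCC1>>[NH+:6]1(CCCC1)[c:1]1nc(Cl)nc2c1n(Cc1cc(CCl)ccc1)cn2.[Cl-:5]`: C1-N6 forms and C1-Cl5 breaks.

B: How do you class that?

A: In kind, the step is an attack of a neutral amine at a heteroaryl carbon that carries chlorine.

B: Where does C1 stand in the substrate?

A: C1 belongs to the six-membered ring of a fused pair of rings, the other ring being five-membered. It lies between a ring nitrogen and a fusion carbon, and it bears Cl5. The substrate holds two further chlorine atoms, one on the same six-membered ring and one on a methylene group attached to the benzene ring. Both stand unchanged in the product.

B: And the pyrrolidine?

A: N6 sits in a five-membered ring and carries H6. In the product N6 is bonded to C1, keeps H6 and has a formal positive charge, and Cl5 stands apart as chloride. So two neutral molecules give a cation and an anion.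

B: What is open, then? How high is the saddle point, in which kind of energy, and counted from where?

A: For the numbers, gas-phase electronic energy is meant, measured from the isolated molecules, unless noted. Both geometries and energies come from a neural network potential, OrbMol v2.

B: Then the plain figure, please.

A: For this saddle point the calculation returns a barrier that comes to 10.4 kcal/mol above the separated molecules, in electronic energy. One starting conformer lies behind the barrier.

B: That is bare electronic energy. What happens with free energy?

A: The barrier counted from the separate molecules climbs by 15.0 kcal/mol as free energy (Grimme's treatment of low modes, at 298 K and 1 atm) takes the place of electronic energy.

B: What does the treatment of low modes do?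

A: Each vibration's entropy is placed between that of a harmonic oscillator and that of a free rotor, the softer vibrations lying closer to the rotor, while zero-point energy and enthalpy stay harmonic.

B: And the figure itself?

A: The saddle point then carries a barrier that comes to 25.4 kcal/mol above the separate molecules, in free energy.

B: What other zero is there for two partners?

A: Counting from the complex of the two partners instead of the isolated molecules adds 8.4 kcal/mol to the electronic barrier.

B: What figures belong to that count?

A: The calculation reports a barrier that comes to 18.8 kcal/mol above the complex of the two partners, in electronic energy. Beside it stands a barrier that comes to 20.5 kcal/mol above the two partners' complex, in free energy.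

B: Where does the step lead?

A: The step has a reaction energy that comes to -10.1 kcal/mol between the path's two minima, the products lying together as an ion pair (a count that starts at the reactant complex), in electronic energy. The potential was built to copy ωB97M-V in def2-TZVPD. A fit to DFT on related steps lowered the energy of the saddle point by three tenths of a kcal/mol.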